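`C#C[N@@H+:1]([O-:8])[CH:9]=C`

C9-O8 and N1-C9 are the bonds at stake in `C#C[N@@H+:1]([O-:8])[CH:9]=C>>C#C[NH:1][O:8][CH:9]=C`. What changes in this step is this: a carbon-oxygen bond forms and a carbon-nitrogen bond breaks; the class of this step holds steps that start from one molecule, taken from a public data set and computed anew, that share one pattern of such changes with it. For the class it counts which bonds change and which of them share an atom, nothing else in the molecule; no member has more than 10 non-hydrogen atoms. The reactant `C#C[N@@H+:1]([O-:8])[CH:9]=C` is an open-chain amine oxide. Its nitrogen, N1, carries a formal positive charge and four different substituents: a hydrogen, an ethynyl group, an ethenyl group attached through C9, and O8. O8 is bonded to N1 alone and carries a formal negative charge, and the molecule as a whole is neutral. C9 is the inner carbon of the ethenyl group: it bears one hydrogen and is double-bonded to a terminal methylene carbon. N1 is a stereocentre, and the drawing fixes its configuration. In the step, N1-C9 breaks and C9-O8 forms, between the ethenyl carbon on nitrogen and the oxygen on that same nitrogen, within one molecule. In the product `C#C[NH:1][O:8][CH:9]=C`, O8 bears C9 as a new neighbour and is formally uncharged, N1 has three substituents and no formal charge, and C9 bears oxygen where the reactant has nitrogen. Gas phase, electronic energies, barriers from the minimum at the reactant end of the path; the geometries come from B3LYP-D3(BJ)/def2-SVP. 27.7 kcal/mol at M06-2X/def2-TZVP, 27.8 kcal/mol at ωB97M-V/def2-TZVP: this step's barrier moves by +0.1 kcal/mol between the two. The class's own record, 145 steps computed alike: a median move of -2.1 kcal/mol, eight of ten from -3.2 kcal/mol to +0.1 kcal/mol: this step lies at the upper edge of that span. The class moves by -2.1 kcal/mol in the median, by less than its allowance; on a single step the median may help or not; the barrier at ωB97M-V/def2-TZVP of a next step computed alike is estimated by its barrier at M06-2X/def2-TZVP with the class's median added, give or take 2.2 kcal/mol: of the steps counted, eight of ten or more bear that out. Taken as it is, this step's barrier at M06-2X/def2-TZVP misses the one at ωB97M-V/def2-TZVP by 0.1 kcal/mol; the class's median added gives a sum of 25.6 kcal/mol, 2.2 kcal/mol away: within the allowance; on this step the median added makes the miss larger, not smaller. This step is one of the 145 steps counted.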